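This discussion begins at the reactant end of the path, before any bond has started to change. The reaction as drawn is `C/[N+:4]([O-:6])=[CH:8]/c1ccc(Cl)cc1.FC(F)(F)OC[C:5]#[CH:7]>>C[N:4]1[O:6][CH:7]=[C:5](COC(F)(F)F)[C@H:8]1c1ccc(Cl)cc1`. On the left stand two partners. In the one with the chlorophenyl ring, N4 carries a positive formal charge and a methyl group, O6 is bonded to N4 and carries a negative formal charge, and C8 is joined to N4 by a double bond and bears the chlorophenyl ring. In the other partner, C5 and C7 are joined by a triple bond; C7 bears one hydrogen, and C5 bears a methylene group that leads through an oxygen to the trifluoromethyl group. Reading across the arrow, C8-C5 and O6-C7 are the two new bonds, and C8-N4 drops to a single bond. C5 and C7 stay joined, drawn with a double bond on the right. The product is drawn with a five-membered ring holding one nitrogen, one oxygen and three carbons. Its stereocentre is C8, with the chlorophenyl ring on it.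

As drawn, from left to right, this step is a 1,3-dipolar cycloaddition of a nitrone to an alkyne. What is open is how these changes run along the path. The setting, unless another is named: electronic energy, B3LYP-D3(BJ)/def2-SVP, the gas phase, with a barrier measured from the complex of the two partners. By bond order is meant the Wiberg bond order in the IAO basis.

The atoms to look at are C8 and C5, and O6 and C7. At 25% of the stretch of the path in which the bonds change, the electronic energy at B3LYP-D3(BJ)/def2-SVP in the gas phase is 14.2 kcal/mol above the complex of the two partners, with C8-C5 at 2.44 Å (bond order 0.14), O6-C7 at 2.16 Å (0.21).

Where does the transition state lie? The transition state lies at 42% of the stretch of the path in which the bonds change. How high does it stand? The calculation finds a barrier of 16.9 kcal/mol at B3LYP-D3(BJ)/def2-SVP in the gas phase, in electronic energy, above the complex of the two partners. Beside it stands a barrier of 19.1 kcal/mol at ωB97M-V/def2-TZVP//B3LYP-D3(BJ)/def2-SVP in the gas phase, in electronic energy, above the complex of the two partners. How far have the two forming bonds come there? The two forming bonds have made 33% of their change in bond order at the transition state, on average: by that measure (under 40% early, over 60% late) it is early; where it lies on the way, in per cent of the stretch, is another measure. Which of O6-C7 and C8-C5 has come further at that point? At the transition state, O6-C7 and C8-C5 are about equally far along. And do these two bonds change together or one after the other along the whole stretch? Along the path O6-C7 and C8-C5 change together. The path runs in one stage.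

Beyond the transition state, C8 and C5, and O6 and C7, remain the atoms to look at. At 75% of the stretch of the path in which the bonds change, the electronic energy at B3LYP-D3(BJ)/def2-SVP in the gas phase is 3.6 kcal/mol below the complex of the two partners, with C8-C5 at 1.85 Å (bond order 0.74), O6-C7 at 1.62 Å (0.83). The path goes on beyond the point at 75% of that stretch: the energy there is still 34.8 kcal/mol above the minimum at the product end of the path. The step comes with a reaction energy of -38.4 kcal/mol at B3LYP-D3(BJ)/def2-SVP in the gas phase, in electronic energy, between the minima at the two ends of the path.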